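Groups at the reacting atoms first, as drawn in `[H]/[N:8]=[CH:7]/[O:9][CH2:3]C=O>>O=C[CH2:3][NH:8][CH:7]=[O:9]`: C7 bears one hydrogen, N8 bears one hydrogen, and C3 is a methylene carbon carrying a formyl group, whose carbon has its own carbonyl oxygen. A carbon-nitrogen bond forms, a carbon-oxygen bond breaks, a carbon-oxygen single bond becomes a double bond and a carbon-nitrogen double bond becomes a single bond: this step and the other members of its class, steps that start from one molecule, taken from two public data sets and computed anew, share this pattern of bonds. The class takes in which changing bonds share an atom and leaves out all else in a structure; in size the members go up to 9 non-hydrogen atoms. The reactant is an open-chain imidate: C7 holds a double bond to N8 and a single bond to O9, and O9 bridges C7 and C3. N8 stands at the free end of that chain, and two atoms, C7 and O9, lie between it and C3. In the step N8-C3 forms and O9-C3 breaks, which carries the methylene carbon from oxygen to nitrogen. Across the same atoms C7-O9 rises to a double bond and N8-C7 drops to a single bond. At the saddle point N8, C7, O9 and C3 form a ring of four atoms. The product is a formamide with an aldehyde end: N8 now bears C3, C7 and its hydrogen, and O9 is the carbonyl oxygen on C7. The geometries come from B3LYP-D3(BJ)/def2-SVP; the barriers, electronic energies in the gas phase, count from the minimum at the reactant end of the path. 49.7 kcal/mol at B3LYP-D3(BJ)/def2-SVP, 54.7 kcal/mol at ωB97M-V/def2-TZVP: this step's barrier moves by +5.0 kcal/mol between the two. Eight of ten of the 50 steps of its class computed alike show a move between +0.1 kcal/mol and +4.7 kcal/mol, with a median of +1.5 kcal/mol: this step lies over the upper end of that span. The class's median move, +1.5 kcal/mol, is smaller than the allowance, so it is the allowance that counts; take the barrier at B3LYP-D3(BJ)/def2-SVP of a next step computed alike and add the median of its class; the barrier at ωB97M-V/def2-TZVP should lie within 3.2 kcal/mol of that: in the class itself that held for eight of ten or more of the steps. Taken as it is, this step's barrier at B3LYP-D3(BJ)/def2-SVP misses the one at ωB97M-V/def2-TZVP by 5.0 kcal/mol; with the median added it reads 51.2 kcal/mol and misses by 3.5 kcal/mol: outside the allowance. The 50 steps counted include this step.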